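In `CC(=O)c1ccc([S@:8]([CH2:1][CH:3]=[CH2:2])=[O:7])cc1>>CC(=O)c1ccc([S:8][O:7][CH2:2][CH:3]=[CH2:1])cc1`, the bond to be made is C2-O7 and the bond to be broken is C1-S8. The step drawn here, read from left to right, is a [2,3]-sigmatropic rearrangement of an allylic sulfoxide or selenoxide (the Mislow-Evans type). The reactant `[CH2:2]=[CH:3][CH2:1][S@:8](=[O:7])c1ccc(C(C)=O)cc1` is an allyl aryl sulfoxide: S8 carries O7, the methylene carbon C1 and a benzene ring, and an acetyl group stands para to sulfur on that ring. The drawing gives S8 a defined configuration. The allyl chain runs from C1 through C3, which bears one hydrogen, to the terminal methylene carbon C2, and C2-C3 is the double bond of the reactant. The product `[CH2:1]=[CH:3][CH2:2][O:7][S:8]c1ccc(C(C)=O)cc1` is a sulfenate ester, in which S8 has two neighbours, the ring carbon and O7, and O7 links S8 to C2. C2-C3 drops to a single bond, C3-C1 rises to a double bond, and S8-O7 drops to a single bond. C1 is the terminal methylene carbon of the allyl chain in the product. At the saddle point the reacting atoms S8, O7, C2, C3 and C1 form a ring of five atoms. Every barrier here is an electronic energy at B3LYP-D3(BJ)/def2-SVP; a solvent model enters by single points alone, on the geometries optimised in the gas phase; barriers are heights above the reactant at its lowest located minimum. For this step a barrier of 11.0 kcal/mol in the gas phase stands beside one of 13.5 kcal/mol in a conductor-like polarizable continuum model of acetonitrile: a change of +2.5 kcal/mol. With 157 steps of this class counted, the median shift of the barrier is +2.8 kcal/mol; eight of ten lie between +1.9 kcal/mol and +3.4 kcal/mol; this step belongs to those counted and lies within that span. When a further step of the class is taken up, the estimate of the barrier in the conductor-like model of acetonitrile is the value in the gas phase plus 2.8 kcal/mol; the margin that goes with the estimate is 0.9 kcal/mol, the farthest that the span runs from its median; the margin tells how well the one medium's barrier can stand in for the other's, nothing on the continuum model's accuracy. Taking this step as the case, 11.0 kcal/mol plus 2.8 kcal/mol is 13.8 kcal/mol, and the calculation in the conductor-like model of acetonitrile has 13.5 kcal/mol; the two lie 0.3 kcal/mol apart, inside the margin; the barrier in the gas phase, left as it is, lies 2.5 kcal/mol from the value computed in the conductor-like model of acetonitrile. On the same geometries the more reliable ωB97M-V/def2-TZVP gives this step a gas-phase barrier of 23.4 kcal/mol.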